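On the ketene `O=[C:3]=[CH:9]F`, C9 carries a fluorine and a hydrogen, and its neighbour C3 is double-bonded to C9 and to the ketene oxygen. On the aldehyde `C[Si](C)(C)OC[CH:4]=[O:8]`, C4 carries a hydrogen, is double-bonded to O8, and is joined to a methylene group whose oxygen bears a trimethylsilyl group. The product is `C[Si](C)(C)OC[C@H:4]1[C@H:9](F)[C:3](=O)[O:8]1`. The step drawn here, read from left to right, is a [2+2] cycloaddition of a ketene with a carbonyl compound to a beta-lactone. All three molecules are drawn without formal charges. In the product, C9, the fluorine-bearing carbon, is joined to the aldehyde carbon C4, and C9-C4 is a new bond. C3, the central carbon of the ketene, is joined to the aldehyde oxygen O8, and C3-O8 is a new bond. Two double bonds of the left side are gone: C9-C3 drops to a single bond, and C4-O8 drops to a single bond. The four-membered ring of the product consists of C4, C9, C3 and O8, with C3 as its carbonyl carbon. C4 and C9 each carry four different groups in the product, which is drawn with a defined configuration at each of them. Each reaction energy is taken between the separate, relaxed molecules of the two sides; the geometries come from B3LYP-D3(BJ)/def2-SVP and stay the same at both levels; all energies are electronic energies in the gas phase. From B3LYP-D3(BJ)/def2-SVP to B3LYP-D3(BJ)/def2-TZVP this step's reaction energy goes from -47.1 kcal/mol to -41.0 kcal/mol, a shift of +6.1 kcal/mol. Within the class, over 383 counted steps, the same change of level shifts the reaction energy by +6.3 kcal/mol in the median, by +5.4 kcal/mol to +7.4 kcal/mol in eight of ten; this step, one of those counted, lies inside that span. As to a further step of the class, add 6.3 kcal/mol to its reaction energy at B3LYP-D3(BJ)/def2-SVP to estimate the one at B3LYP-D3(BJ)/def2-TZVP; 1.1 kcal/mol is the margin, as far as that span reaches from the median; such a margin covers the move from one level to the other and says nothing of the error left at the second. On this step: -47.1 kcal/mol plus 6.3 kcal/mol gives -40.8 kcal/mol, where B3LYP-D3(BJ)/def2-TZVP gives -41.0 kcal/mol, a gap of 0.2 kcal/mol, inside the margin.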